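How high is the barrier of this step, and is there only one answer to that question?

Start with what sits on the reacting atoms in `[CH3:3][OH:7].CC(C)C[C:8](C1CC1)=[O:5]>>[CH2:3]=[O:7].CC(C)C[C@@H:8](C1CC1)[OH:5]`: C3 of the alcohol carries H3 and is bonded to O7, which carries H7, while the carbonyl carbon C8 of the ketone carries a cyclopropyl ring and an isobutyl chain and is double-bonded to O5. Following the labels, H3 moves from C3 to C8 and H7 moves from O7 to O5. So H3-C8 and H7-O5 form, H3-C3 and O7-H7 break, C3-O7 rises to a double bond and C8-O5 drops to a single bond.

The step drawn here, read from left to right, is an uncatalysed transfer of two hydrogens from an alcohol to a carbonyl group.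

From the structures one would expect a costly step. The forecaster reasoned that the two hydrogens had to move together through a cyclic arrangement. It thought that a hydride-like hydrogen passing between two carbons would have scant charge stabilization, so the shift should be expensive. It expected the two groups on C8 to push the barrier up further. The forecaster judged that oxidising the alcohol would cost more than reducing the ketone would return, and it expected the step to end uphill.

Now let us put a number on the climb, and for that we need a convention: what follows is electronic energy at ωB97M-V/def2-TZVP on geometries from B3LYP-D3(BJ)/def2-SVP in the gas phase wherever nothing else is named, with each barrier counted from the separated molecules. The calculation gives a barrier of 34.1 kcal/mol in electronic energy above the separated molecules at ωB97M-V/def2-TZVP//B3LYP-D3(BJ)/def2-SVP in the gas phase. The blind forecast of 42.0 kcal/mol for the barrier in electronic energy above the separated molecules at ωB97M-V/def2-TZVP//B3LYP-D3(BJ)/def2-SVP in the gas phase was 7.9 kcal/mol too high.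

Next, the starting point of the count. The two partners can also meet first and form a complex, which offers a second zero. From there the climb comes out as a barrier of 40.8 kcal/mol in electronic energy above the complex of the two partners at ωB97M-V/def2-TZVP//B3LYP-D3(BJ)/def2-SVP in the gas phase. How far apart do the two zeros lie at the geometry's own method? Counted from the complex of the two partners the barrier in electronic energy at B3LYP-D3(BJ)/def2-SVP in the gas phase is 11.1 kcal/mol higher than counted from the separated molecules. Keep basis-set superposition in mind: with a double-zeta basis, partners that sit close use each other's basis functions, so the complex and the saddle point both come out a few kcal/mol too low relative to the separated molecules.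

Now keep the geometries and change the method. In that comparison, on the geometries optimised at B3LYP-D3(BJ)/def2-SVP, the saddle point's and those of the minima on both sides, the barrier in electronic energy above the separated molecules in the gas phase comes to 24.8 kcal/mol at B3LYP-D3(BJ)/def2-SVP, 32.8 kcal/mol at M06-2X/def2-TZVP, 33.0 kcal/mol at ωB97X-D/6-311+G(d,p), 33.0 kcal/mol at ωB97X-D/def2-TZVP and 34.1 kcal/mol at ωB97M-V/def2-TZVP. Taken one at a time, set against B3LYP-D3(BJ)/def2-SVP, M06-2X/def2-TZVP//B3LYP-D3(BJ)/def2-SVP raises the barrier, counted from the separated molecules, by 8.0 kcal/mol, both in electronic energy in the gas phase; set against B3LYP-D3(BJ)/def2-SVP, ωB97X-D/6-311+G(d,p)//B3LYP-D3(BJ)/def2-SVP raises the barrier, counted from the separated molecules, by 8.2 kcal/mol, both in electronic energy in the gas phase; set against B3LYP-D3(BJ)/def2-SVP, ωB97X-D/def2-TZVP//B3LYP-D3(BJ)/def2-SVP raises the barrier, counted from the separated molecules, by 8.2 kcal/mol, both in electronic energy in the gas phase.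

Last comes the surrounding medium. Going from the gas phase to a conductor-like polarizable continuum model of acetonitrile at B3LYP-D3(BJ)/def2-SVP, in electronic energy, raises the barrier, counted from the separated molecules, by 2.6 kcal/mol, and going from the gas phase to the SMD (solvation model based on density) continuum model of acetonitrile at B3LYP-D3(BJ)/def2-SVP, in electronic energy, raises the barrier, counted from the separated molecules, by 2.0 kcal/mol. Two models of a second solvent come next: going from the gas phase to a conductor-like polarizable continuum model of toluene at B3LYP-D3(BJ)/def2-SVP, in electronic energy, raises the barrier, counted from the separated molecules, by 1.5 kcal/mol, and going from the gas phase to the SMD (solvation model based on density) continuum model of toluene at B3LYP-D3(BJ)/def2-SVP, in electronic energy, raises the barrier, counted from the separated molecules, by 1.4 kcal/mol.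

So where does the step lead? The step comes with a reaction energy of 12.8 kcal/mol in electronic energy between the separate, relaxed molecules of the two sides at ωB97M-V/def2-TZVP//B3LYP-D3(BJ)/def2-SVP in the gas phase. The blind forecast of 10.0 kcal/mol for the reaction energy in electronic energy between the separate, relaxed molecules of the two sides at ωB97M-V/def2-TZVP//B3LYP-D3(BJ)/def2-SVP in the gas phase was 2.8 kcal/mol too low. The path comes with a reaction energy of 15.3 kcal/mol in electronic energy between the minima at the two ends of the path at ωB97M-V/def2-TZVP//B3LYP-D3(BJ)/def2-SVP in the gas phase. The same path also has a reaction energy of 16.3 kcal/mol in electronic energy between the minima at the two ends of the path at B3LYP-D3(BJ)/def2-SVP in the gas phase.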